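`CCC[C:8](=[O:5])[N:9](C)[Si:7](C)(C)C>>CCC/[C:8]([O:5][Si:7](C)(C)C)=[N:9]\C`

`C[N:9]([C:8](c1cccnc1)=[O:5])[Si:7](C)(C)C>>C/[N:9]=[C:8](\c1cccnc1)[O:5][Si:7](C)(C)C`

Read from left to right, both reactions drawn here are of one class: each is a 1,3-shift of a silyl group from nitrogen to oxygen.

The single change between the two structures is the group on C8: a propyl chain in the propyl member, a 3-pyridyl ring in the 3-pyridyl member. Each reactant is a tertiary amide. C8 is the carbonyl carbon, double-bonded to O5 and single-bonded to N9; N9 carries a methyl group and a trimethylsilyl group, whose silicon is Si7. In the propyl member, C8 bears an unbranched chain of three carbons. In the 3-pyridyl member, C8 bears a six-membered ring of five carbons and one nitrogen, joined through a ring carbon that has one carbon between it and the ring nitrogen. In both reactions Si7-O5 forms and Si7-N9 breaks; N9-C8 rises to a double bond and C8-O5 drops to a single bond. The changed group sits on C8, the atom shared by those two bonds and the neighbour of both O5 and N9, the atoms that gain and lose Si7. The products are silyl imidates: O5 carries the trimethylsilyl group, and N9 keeps its methyl group.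

Which barrier is the lower is said only for gaps over 1.0 kcal/mol; every barrier below is computed at B3LYP-D3(BJ)/def2-SVP in the gas phase; a barrier means, for both members, the height above the reactant at its lowest located minimum; one set of geometries, from B3LYP-D3(BJ)/def2-SVP, serves both kinds of energy, and the harmonic frequencies come from there too; 298.15 K and 1 atm, ideal gas, are the conditions of the free energies.

In electronic energy the calculation gives 17.8 kcal/mol for the propyl member and 16.8 kcal/mol for the 3-pyridyl member; at 1.0 kcal/mol apart the two are too close to call.

The barriers in free energy are 15.8 kcal/mol for the propyl member and 16.9 kcal/mol for the 3-pyridyl member, a gap of 1.1 kcal/mol with the propyl member as the lower.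

The change from electronic energy to free energy moves the propyl member's barrier by -2.0 kcal/mol and the 3-pyridyl member's by +0.1 kcal/mol: the gap (the 3-pyridyl member's barrier less the propyl member's) goes from -1.0 kcal/mol to +1.1 kcal/mol and so moves by 2.1 kcal/mol.

Among 236 counted pairs that 163 reactions of the class form, a gap moves by 0.5 kcal/mol in the median where a barrier moves by 0.6 kcal/mol (sizes alone), and by 1.2 kcal/mol or less in eight pairs of ten; 158 of the pairs have a gap that is called in electronic energy: in free energy the order is kept in 127 of these, turned round in 2 and too close to call in 29; this pair is among those counted.

As for a further pair of this class, the gap in free energy is estimated as the gap in electronic energy, plus or minus 1.2 kcal/mol in eight cases of ten; the barriers themselves move somewhat further: 0.6 kcal/mol in the median against 0.5 kcal/mol, less than twice as far; how true the harmonic treatment is lies outside these numbers.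

This pair's gap moves by 2.1 kcal/mol, beyond the allowance of 1.2 kcal/mol; in electronic energy the two are too close to call; in free energy the propyl member has the lower barrier.

How often such an estimate holds was counted on some computed cases of the class; for further cases it may hold less often.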